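Bonds to make in `O=[C:7]=[CH:1]Cl.c1csc([CH:6]=[O:3])c1>>O=[C:7]1[C@@H:1](Cl)[C@H:6](c2cccs2)[O:3]1`: C1-C6 and C7-O3. The step drawn here, read from left to right, is a [2+2] cycloaddition of a ketene with a carbonyl compound to a beta-lactone. Nothing is cut outright here. C1-C7 drops to a single bond, and C6-O3 drops to a single bond.

Note to self, the pairing: the chlorine-bearing carbon of the ketene, C1, links to the aldehyde carbon, C6, and the central ketene carbon, C7, links to the aldehyde oxygen, O3. Carbon goes to carbon, carbon goes to oxygen.

Left-hand molecule: the ketene is a short unbranched chain of chlorine, C1, C7 and an oxygen with no label. C7 has two neighbours, C1 and that oxygen, with a double bond to each. C1 bears one chlorine and one hydrogen, so the ketene has one substituent besides hydrogen, and it sits on C1.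

Right-hand molecule: an aldehyde on a thiophene ring. That ring has five members, four carbons and one sulfur. C6 is the aldehyde carbon: it bears one hydrogen, has a double bond to O3, and is attached to the ring carbon next to the sulfur. No bond of the thiophene ring changes in this step, and the unlabelled oxygen on C7 stays a carbonyl oxygen.

New in the product is a four-membered ring of C1, C6, O3 and C7, with C7 as the carbonyl carbon of the lactone. C1 now bears chlorine and hydrogen, C6 bears the thiophene ring and hydrogen, and both are stereocentres with a defined configuration as drawn.

Both barriers count from the separated molecules, at B3LYP-D3(BJ)/def2-SVP in the gas phase, with geometries and harmonic frequencies of that level; in this class two molecules meet at the saddle point. The energy that vibrations keep at absolute zero, the zero-point energy, differs between starting point and saddle point: that difference is added. In electronic energy 8.5 kcal/mol, with zero-point energy 10.0 kcal/mol: this reaction's correction comes to +1.5 kcal/mol. 380 reactions counted for the class: a median correction of +1.6 kcal/mol, four in five between +1.2 kcal/mol and +1.9 kcal/mol. Adding 1.6 kcal/mol to the electronic barrier of each of these reactions gave the one with zero-point energy to within 0.4 kcal/mol in at least four cases in five: the margin to keep. Here: 8.5 kcal/mol plus 1.6 kcal/mol makes 10.1 kcal/mol, against 10.0 kcal/mol computed: 0.1 kcal/mol apart, inside the margin.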